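How high is the barrier in this step, and what does its transition state look like?

Let us start with what the forecaster had in hand. It could see the structures, the bonds that change, the level, the medium and the question asked, but it could see no number from the calculation. Here is the step as drawn: `Fc1cccc(-c2cc[n:8][c:3]([N:7]=[N+:9]=[N-:4])c2)c1>>Fc1cccc(-c2cc[n:8]3[n:4][n:9][n:7][c:3]3c2)c1`.

As drawn, from left to right, this step is an azide-tetrazole ring closure.

Read the left side first. The six-membered ring holds the nitrogen N8, and C3 stands right beside it. C3 carries the chain N7, N9, N4, with N4 at its free end. A fluorophenyl group stands on the ring carbon opposite N8. Now read the right side. N4 is bonded to N8, and the atoms C3, N7, N9, N4 and N8 make up a five-membered ring fused to the six-membered ring. N8-N4 is the one bond that forms, and further bonds change only in order: in the Kekulé form C3-N7 becomes double and N7-N9 and C3-N8 end single, while N9-N4 stays double and changes only in its computed order.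

From these structures the forecaster reasoned that the lone pair of N8 would attack N4 as the azide bent away from linearity. It expected the cost to lie mostly in that deformation of the azide and in a loss of stabilization in the six-membered ring. The forecaster reasoned that the fluorophenyl group would somewhat reduce the nucleophilicity of N8 and nudge the barrier up slightly. For the forming bond, the forecaster reasoned that the saddle point would come while N8 and N4 were still well apart, with the azide already substantially bent. It judged that geometry to lie roughly midway between the two ends in bond formation and skeletal reorganization, and it concluded that the transition state would be central.

Now the calculation. From here on one convention applies: barriers are counted from the reactant at its lowest located minimum; unless something else is named they are given in free energy (low modes after Grimme, 1 atm), in the gas phase, at ωB97M-V/def2-TZVP//B3LYP-D3(BJ)/def2-SVP. The optimised structure at the top of the climb has a single imaginary frequency of 274i cm-1. Along the path the bonds change in one stage. The climb itself comes out as a 20.3 kcal/mol barrier in free energy (low modes after Grimme, 1 atm) above the reactant at its lowest located minimum at ωB97M-V/def2-TZVP//B3LYP-D3(BJ)/def2-SVP in the gas phase. The blind forecast of 25.0 kcal/mol for the barrier in free energy (low modes after Grimme, 1 atm) above the reactant at its lowest located minimum at ωB97M-V/def2-TZVP//B3LYP-D3(BJ)/def2-SVP in the gas phase was 4.7 kcal/mol too high. From one end of the step to the other, the calculation arrives at a -2.2 kcal/mol reaction energy in free energy (low modes after Grimme, 1 atm) between the separate, relaxed molecules of the two sides at ωB97M-V/def2-TZVP//B3LYP-D3(BJ)/def2-SVP in the gas phase.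

Next comes the new bond, whose computed geometry includes an N8-N4 distance of 1.35 Å at the product end of the path and an N8-N4 distance of 1.98 Å at the transition state. The forecast of 1.95 Å for N8-N4 was 0.03 Å too short, which counts as a hit.

One more convention is needed for the electrons: charges are IAO charges and bond orders are Wiberg bond orders in the IAO basis, at B3LYP-D3(BJ)/def2-SVP. On N8 the path shows -0.32 e on N8 at the reactant end of the path and -0.18 e on N8 at the transition state. Its partner N4 carries -0.13 e on N4 at the reactant end of the path and -0.07 e on N4 at the transition state. Three of the changing bonds stand at a bond order of 0.45 for N8-N4, a bond order of 1.18 for C3-N7 and a bond order of 2.09 for N9-N4. N8-N4 stands at 37% of its change in bond order. The blind forecast that the transition state would be central does not hold: the transition state is early.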